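The reacting atoms of `CC(C)[C:5]1=[CH:3][C:2](=O)[C@@H:8]1[Si](C)(C)C` carry a trimethylsilyl group and a hydrogen on C8, an isopropyl group on C5, a hydrogen on C3 and the carbonyl oxygen on C2; the product side is `CC(C)/[C:5]([CH:3]=[C:2]=O)=[CH:8]\[Si](C)(C)C`. The step drawn here, read from left to right, is an electrocyclic ring opening of a cyclobutenone to a vinylketene. The reactant is a four-membered carbocycle with one double bond in the ring and one ketone group on it. In that ring, the double bond joins C3 and C5, the carbonyl carbon C2 stands between C3 and C8, and C8 is a stereocentre bonded to C5. The product is an open chain with no ring left. C2-C8 breaks, and no bond appears between atoms that were unbonded in the reactant. C2-C3 rises to a double bond, and C2 now has only two partners, C3 and the oxygen, with a double bond to each. C3-C5 drops to a single bond. C5-C8 rises to a double bond, which removes the stereocentre at C8. Across C5-C8, the drawing places the trimethylsilyl group cis to the isopropyl group. By reaction energy is meant the difference between the reactant and the product, each at its lowest located minimum; all energies are electronic energies in the gas phase; only the level of the energy changes: the geometries are those of B3LYP-D3(BJ)/def2-SVP. For this step the calculation gives a reaction energy of 0.6 kcal/mol at B3LYP-D3(BJ)/def2-SVP and of 2.8 kcal/mol at ωB97M-V/def2-TZVP; that is a shift of +2.2 kcal/mol. Within the class, over 919 counted steps, the shift has a median of +2.6 kcal/mol, eight of ten from +1.2 kcal/mol to +4.1 kcal/mol; among those counted, this step lies inside that span. With a further step of this class in hand, add 2.6 kcal/mol to its reaction energy at B3LYP-D3(BJ)/def2-SVP to estimate the one at ωB97M-V/def2-TZVP, with a margin of 1.5 kcal/mol (how far the span above reaches from its median); the margin is on the shift between the two levels alone, not on how accurate either level is. For this step the rule yields 0.6 kcal/mol plus 2.6 kcal/mol, that is 3.2 kcal/mol, against 2.8 kcal/mol at ωB97M-V/def2-TZVP, a gap of 0.4 kcal/mol, inside the margin.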